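The forecaster could see the structures, the bonds that change, the level and the medium. It could see no number of the calculation. I begin from the same place, with the reaction as drawn: `C[O:9][CH:8](C)[CH:7](N)[CH2:1]N>>C[O:9][CH:7](N)[CH:8](C)[CH2:1]N`.

I read the left side. C8 carries the methyl group and the methoxy oxygen O9. C7 carries an amino group and the methylene carbon C1. C1 carries the second amino group. Now the right side. O9 is bonded to C7, and C1 is bonded to C8. The methyl group stays on C8. Each amino group stays on its carbon. So I can list the changes. Two bonds form: C8-C1 and C7-O9. Two bonds break: C7-C1 and C8-O9. C7 and C8 remain joined on both sides. Two groups have traded places across that link.

What should such a swap cost? The forecaster pictured both groups moving in one concerted motion. It pictured each group bridging the two carbons on the way. The forecaster judged this kind of exchange to be very costly for a neutral, closed-shell molecule. The forecaster thought oxygen would bridge fairly willingly with its lone pairs. The forecaster reasoned that a saturated carbon like C1 would be a poor bridging group, with no lone pair to offer. The forecaster expected the amino group on C7 and the methyl group on C8 to help a little. It concluded that this help would be too small to make the step cheap.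

And the shape of the transition state? The forecaster assumed reactant and product would be close in stability. It reasoned that the transition state should then sit midway. The forecaster pictured the oxygen as nearly symmetrically bridged at that point. It expected C7-O9 to be a little the shorter of the two oxygen bonds.

I move to the calculation now. I fix the convention at this point: energies are given in electronic energy at ωB97M-V/def2-TZVP//B3LYP-D3(BJ)/def2-SVP in the gas phase, unless something else is named, and a barrier is counted from the minimum at the reactant end of the path.

Next I ask how high the saddle point stands. Keeping the structures of the saddle point and of the minima on both sides as B3LYP-D3(BJ)/def2-SVP gave them, the barrier in electronic energy above the minimum at the reactant end of the path in the gas phase is 84.6 kcal/mol at B3LYP-D3(BJ)/def2-SVP, 93.2 kcal/mol at M06-2X/def2-TZVP and 91.9 kcal/mol at ωB97M-V/def2-TZVP. The blind forecast of 68.0 kcal/mol for the barrier in electronic energy above the minimum at the reactant end of the path at ωB97M-V/def2-TZVP//B3LYP-D3(BJ)/def2-SVP in the gas phase lies 23.9 kcal/mol under the calculated value.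

And the two ends of the path? Here I get a reaction energy of -4.7 kcal/mol in electronic energy between the minima at the two ends of the path at ωB97M-V/def2-TZVP//B3LYP-D3(BJ)/def2-SVP in the gas phase. At this level the product lies further below the reactant than the forecaster's guess of close stability suggested.

Now the geometry. The calculation has the reacting atoms in a ring of four atoms at the transition state. I take the oxygen side, beginning with the old bond. The oxygen begins on C8, with C8-O9 measuring 1.43 Å at the reactant end of the path. The optimised structure of the saddle point then has C8-O9 measuring 2.13 Å at the transition state. The forecast of 2.02 Å for C8-O9 is 0.11 Å shorter than the calculated value and counts as a hit.

The new oxygen bond comes next. At the saddle point I find C7-O9 measuring 2.40 Å. The forecast of 1.98 Å for C7-O9 is 0.42 Å shorter than the calculated value. The guess that C7-O9 would be the shorter of the two oxygen bonds does not hold: it is the longer. The finished bond ends with C7-O9 measuring 1.43 Å at the product end of the path.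

Then the carbon that moves. The bond C1 leaves begins with C7-C1 measuring 1.54 Å at the reactant end of the path, and the saddle point has C7-C1 measuring 2.27 Å at the transition state. The bond C1 is heading for stands with C8-C1 measuring 2.15 Å, and then with C8-C1 measuring 1.54 Å at the product end of the path.

Lengths are one measure, and bond orders are another. By bond order is meant the Wiberg bond order in the IAO basis, by charge the IAO charge, at B3LYP-D3(BJ)/def2-SVP. On the oxygen side I read a C8-O9 bond order of 0.23 at the transition state and a C7-O9 bond order of 0.09. On the carbon side I read a C7-C1 bond order of 0.25 and a C8-C1 bond order of 0.35.

Now I put each bond on its own scale. C8-O9 stands at 78% of its change in bond order, and C7-O9 stands at 7% of its change in bond order. C7-C1 stands at 74% of its change in bond order, and C8-C1 stands at 35% of its change in bond order. Setting the two breaking bonds side by side, C8-O9 and C7-C1 are about equally far along at the transition state. From one minimum to the other, the path runs in one stage. For the step as a whole, I note a synchronicity of 0.63 at the transition state. The four forming and breaking bonds have made 49% of their change in bond order on average at the transition state. The blind forecast that the transition state would be central holds: the transition state is central.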